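Question: for the shift of the formyl group in `O=C[CH:9]=[C:8]=[CH:4][CH:1]=O` that gives `C#CC(C=O)C=O`, how does the computed barrier differ among the levels applied to the structures of this step?

The bonds change within a ring of four atoms at the saddle point, made up of C1, C4, C8 and C9. In the reactant `O=C[CH:9]=[C:8]=[CH:4][CH:1]=O` the formyl carbon C1 is attached to C4, one end of the allene unit whose central carbon is C8 and whose other end is C9. In the product `O=C[CH:9]([C:8]#[CH:4])[CH:1]=O` the same formyl carbon is attached to C9. So C1-C9 forms and C1-C4 breaks in the same step. C4-C8, drawn double in the reactant, rises to a triple bond. C9-C8, also drawn double, drops to a single bond. The product thus carries two formyl groups and an ethynyl group on C9.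

The saddle point and the minima on both sides of it were optimised at B3LYP-D3(BJ)/def2-SVP. Every other level is a single point on those structures. Two things are open. How high is the barrier for moving a formyl group across the allene? By how much does that number differ at the other levels?

A convention comes before any energy: what follows is electronic energy at B3LYP-D3(BJ)/def2-SVP in the gas phase wherever nothing else is named, with each barrier counted from the minimum at the reactant end of the path.

The shifts come ahead of the barriers. The dispersion term is taken by itself: at B3LYP-D3(BJ)/def2-SVP, in electronic energy, the D3(BJ) dispersion term lowers the barrier, counted from the minimum at the reactant end of the path, by 1.5 kcal/mol. For the next level in the series, in electronic energy in the gas phase, the change from B3LYP-D3(BJ)/def2-SVP to M06-2X/def2-TZVP//B3LYP-D3(BJ)/def2-SVP lowers the barrier, counted from the minimum at the reactant end of the path, by 2.8 kcal/mol. For the remaining level, in electronic energy in the gas phase, the change from B3LYP-D3(BJ)/def2-SVP to ωB97M-V/def2-TZVP//B3LYP-D3(BJ)/def2-SVP moves the barrier, counted from the minimum at the reactant end of the path, by 0.3 kcal/mol, which counts as about the same.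

Now the barriers themselves, in the same order of levels: keeping the structures of the saddle point and of the minima on both sides as B3LYP-D3(BJ)/def2-SVP gave them, the barrier in electronic energy above the minimum at the reactant end of the path in the gas phase is 60.2 kcal/mol at B3LYP-D3(BJ)/def2-SVP, 61.7 kcal/mol at B3LYP/def2-SVP, 57.3 kcal/mol at M06-2X/def2-TZVP and 59.9 kcal/mol at ωB97M-V/def2-TZVP.

The reaction energies belong in a paragraph of their own. At the level of the geometry the calculation finds a reaction energy in electronic energy between the minima at the two ends of the path at B3LYP-D3(BJ)/def2-SVP in the gas phase that comes to 14.6 kcal/mol. Leaving out the dispersion term yields a reaction energy in electronic energy between the minima at the two ends of the path at B3LYP/def2-SVP//B3LYP-D3(BJ)/def2-SVP in the gas phase that comes to 15.4 kcal/mol. The third level in the series has a reaction energy in electronic energy between the minima at the two ends of the path at M06-2X/def2-TZVP//B3LYP-D3(BJ)/def2-SVP in the gas phase that comes to 9.5 kcal/mol. The fourth returns a reaction energy in electronic energy between the minima at the two ends of the path at ωB97M-V/def2-TZVP//B3LYP-D3(BJ)/def2-SVP in the gas phase that comes to 9.9 kcal/mol.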